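The bonds that have to be made and broken carry their atom labels in the reaction as drawn, `C[C@@H:5]1[S:3][CH:2]=[C:8]1c1ccoc1>>C/[CH:5]=[C:8](\c1ccoc1)[CH:2]=[S:3]`. The step drawn here, read from left to right, is a four-electron ring opening of a 2H-thiete. On the left stands a four-membered ring of one sulfur and three carbon atoms, with one double bond in the ring and two substituents on its carbons, a methyl group and a furan ring. On the right stands an open chain, a thioaldehyde whose thiocarbonyl carbon is joined to a carbon-carbon double bond. S3-C5 breaks, and it is the one bond lost outright; no pair of atoms that is unbonded on the left is bonded on the right. The new bonds are second bonds between atoms already joined: S3-C2 rises to a double bond, and C5-C8 rises to a double bond. C2-C8, the double bond of the ring, drops to a single bond. C5 carries the methyl group and one hydrogen, and it is the stereocentre of the reactant; on the right it is an alkene carbon and the stereocentre is gone. C8 carries the furan ring, and C2 carries one hydrogen. Across the C5-C8 double bond, the methyl group is drawn on the same side as the furan ring, opposite C2. The geometries, the harmonic frequencies and the energies all come from one level, B3LYP-D3(BJ)/def2-SVP in the gas phase; each reaction energy is the difference between the reactant and the product, each at its lowest located minimum: what the product side has, less what the reactant side has; throughout this class one molecule becomes another; free energies are for ideal gases at 298.15 K, each species at 1 atm. This step has an electronic reaction energy of -4.7 kcal/mol; in free energy it stands at -5.6 kcal/mol: a correction of -0.9 kcal/mol. The number of molecules stays the same, so translation and nearly all rotation carry over: the entropy term alone comes to -0.9 kcal/mol. Across all classes, over 14,077 computed steps in which one molecule becomes another (none larger than 26 non-hydrogen atoms), the correction has a median of 0.0 kcal/mol, and four in five lie between -1.7 kcal/mol and +2.8 kcal/mol; for any such step of a class not counted here the electronic reaction energy stands as the estimate; margin 2.8 kcal/mol. The 52 steps counted for this class have their median correction at -0.9 kcal/mol, and four in five of the corrections lie between -1.5 kcal/mol and -0.2 kcal/mol; this step's own correction lies inside that range. The class's rule gives a further step's reaction energy in free energy as its electronic reaction energy less 0.9 kcal/mol, give or take 0.7 kcal/mol, as far as that range reaches from the median; both margins are on the correction between the two kinds of energy, neither on the level's own error. Worked on this step, the rule by the count of molecules keeps -4.7 kcal/mol; computed: -5.6 kcal/mol; 0.9 kcal/mol apart, inside the count's margin of 2.8 kcal/mol. The class's rule on this step: -4.7 kcal/mol less 0.9 kcal/mol gives -5.6 kcal/mol, which is the computed value to the tenth; of the two the class's rule lands nearer.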